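How can this diene and this aldehyde join up, and what barrier does each way have?

Let us start with what the four paths share. Each begins from the same two molecules, the diene `CC(=O)O/[CH:3]=[CH:8]\[CH:9]=[CH2:5]` and the aldehyde `c1coc([CH:2]=[O:6])n1`. In the diene, C3 carries the ester oxygen and C5 is the methylene end, with C8 and C9 between them. In the aldehyde, C2 and O6 are the two atoms of the carbonyl group, and C2 carries the five-membered ring. Each path joins the two ends of the diene to the two ends of the carbonyl group, which makes two new bonds, and a new six-membered ring closes. In each of them C3-C8 and C5-C9 drop to single bonds, C8-C9 rises to a double bond, and C2-O6 drops to a single bond.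

The paths part over which end meets which. Here is one way: `CC(=O)O/[CH:3]=[CH:8]\[CH:9]=[CH2:5].c1coc([CH:2]=[O:6])n1>>CC(=O)O[C@@H:3]1[CH:8]=[CH:9][CH2:5][C@@H:2](c2ncco2)[O:6]1`. There C5-C2 forms and C3-O6 forms, and the ring oxygen ends up bonded to the carbon that holds the ester oxygen. These are the meta paths. The other way is `CC(=O)O/[CH:3]=[CH:8]\[CH:9]=[CH2:5].c1coc([CH:2]=[O:6])n1>>CC(=O)O[C@@H:3]1[CH:8]=[CH:9][CH2:5][O:6][C@@H:2]1c1ncco1`. There C3-C2 forms and C5-O6 forms, and these are the ortho paths. Each way of connecting the atoms then goes by two names, endo and exo. The endo meta product `CC(=O)O[C@@H:3]1[CH:8]=[CH:9][CH2:5][C@@H:2](c2ncco2)[O:6]1` and the exo meta product `CC(=O)O[C@@H:3]1[CH:8]=[CH:9][CH2:5][C@H:2](c2ncco2)[O:6]1` differ in the configuration at C2, and the endo ortho product `CC(=O)O[C@@H]1C=CCO[C@H]1c1ncco1` and the exo ortho product `CC(=O)O[C@@H]1C=CCO[C@@H]1c1ncco1` differ there too.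

Three questions are open. How far have the new bonds come at each transition state? What barrier does each path have? Do the reaction energies go with those barriers?

Take the paths one at a time; at each transition state the reacting atoms form a ring of six atoms. To say how far a bond has come, we need a scale: by bond order is meant the Wiberg bond order in the IAO basis, at B3LYP-D3(BJ)/def2-SVP. On the endo meta path the optimised structure has lengths of 2.08 Å for C5-C2 and 1.97 Å for C3-O6 at the transition state of the endo meta path, and on average the two forming bonds stand at 42% of their change in bond order. The exo ortho path shows lengths of 2.21 Å for C3-C2 and 1.88 Å for C5-O6 at the transition state of the exo ortho path, and on average the two forming bonds stand at 44% of their change in bond order. For the endo ortho path the saddle point has lengths of 2.09 Å for C3-C2 and 1.92 Å for C5-O6 at the transition state of the endo ortho path, and on average the two forming bonds stand at 45% of their change in bond order. The exo meta path, in turn, has lengths of 2.11 Å for C5-C2 and 1.98 Å for C3-O6 at the transition state of the exo meta path, and on average the two forming bonds stand at 41% of their change in bond order.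

How high does each of these saddle points stand? Unless something else is named, barriers are counted from the separated molecules and given in electronic energy, in the gas phase, at ωB97M-V/def2-TZVP//B3LYP-D3(BJ)/def2-SVP. In the calculation, in rising order of the barrier in electronic energy above the separated molecules at ωB97M-V/def2-TZVP//B3LYP-D3(BJ)/def2-SVP in the gas phase: the exo meta path, 22.3 kcal/mol, and the endo meta path, 22.9 kcal/mol, about the same; the endo ortho path, 26.4 kcal/mol; the exo ortho path, 27.6 kcal/mol. For the two meta paths, the barrier in electronic energy above the separated molecules at ωB97M-V/def2-TZVP//B3LYP-D3(BJ)/def2-SVP in the gas phase of the exo meta path and that of the endo meta path lie 0.6 kcal/mol apart, which counts as about the same. The exo meta path and the endo meta path lie too close to name a winner. Now the ortho paths, each set against the exo meta path: the barrier in electronic energy above the separated molecules at ωB97M-V/def2-TZVP//B3LYP-D3(BJ)/def2-SVP in the gas phase of the endo ortho path lies 4.1 kcal/mol above that of the exo meta path, and the barrier in electronic energy above the separated molecules at ωB97M-V/def2-TZVP//B3LYP-D3(BJ)/def2-SVP in the gas phase of the exo ortho path lies 5.3 kcal/mol above that of the exo meta path. The series as a whole has a range of 5.3 kcal/mol between the lowest and the highest value of the barrier in electronic energy above the separated molecules at ωB97M-V/def2-TZVP//B3LYP-D3(BJ)/def2-SVP in the gas phase in the series.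

Where do the transition states stand along their paths? The transition state is central in all four paths. And how evenly have the two new bonds come? In rising order of the synchronicity at the transition state: the exo meta path, 0.89, and the exo ortho path, 0.91, and the endo meta path, 0.92, about the same; the endo ortho path, 0.98.

That leaves the third question, and with it the two sides of each reaction. Computed for the four products, in rising order of the reaction energy in electronic energy between the separate, relaxed molecules of the two sides at ωB97M-V/def2-TZVP//B3LYP-D3(BJ)/def2-SVP in the gas phase: the endo meta path, -33.5 kcal/mol, and the exo meta path, -33.1 kcal/mol, about the same; the endo ortho path, -27.8 kcal/mol; the exo ortho path, -26.6 kcal/mol. Does the reaction energy go along with the barrier here?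

Among the four paths, in every pair that differs in both, the lower barrier in electronic energy above the separated molecules at ωB97M-V/def2-TZVP//B3LYP-D3(BJ)/def2-SVP in the gas phase goes with the lower reaction energy between the separate, relaxed molecules of the two sides.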